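What sits on the reacting atoms in `C/[CH:6]=[CH:8]/[CH2:7][O:1]/[CH:2]=[CH:9]\c1cccc(Cl)c1>>C[C@H:6]([CH:8]=[CH2:7])[C@@H:9](c1cccc(Cl)c1)[CH:2]=[O:1]`? C9 carries a chlorophenyl ring, with the chlorine meta to the point of attachment. C9 is doubly bonded to C2, and C2 bears O1. O1 is joined to C7, a methylene end. C7 is joined to C8, and C8 is doubly bonded to C6, which bears a methyl group.

Which bonds change? The step drawn here, read from left to right, is a Claisen-type [3,3]-sigmatropic rearrangement of an allyl vinyl or allyl aryl ether, sulfide or amine. C9-C6 forms and O1-C7 breaks. C2-O1 and C7-C8 each rise to a double bond, while C9-C2 and C8-C6 each drop to a single bond. The six reacting atoms form a ring at the transition state, in the chair shape.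

How high should the barrier be, judged from the structures alone? The forecaster reasoned that conjugation of the aryl group with the double bond at C9 would stabilise the reactant and raise the barrier slightly. It reasoned that the same group would also stabilise radical-like or partly charged character at C9 in the transition state and offset that rise. The forecaster thought the chlorine would help the accepting character of C9 a little. It reasoned that the methyl group on C6 would add a touch to the barrier.

How much energy should the step release? The forecaster reasoned that trading a carbon-carbon double bond and an ether carbon-oxygen single bond for a carbon-oxygen double bond and a new carbon-carbon single bond would make the step exothermic. It expected the lost conjugation of the aryl group to reduce that gain in part.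

What does the barrier come to? Energies are given in electronic energy at ωB97M-V/def2-TZVP//B3LYP-D3(BJ)/def2-SVP in the gas phase and a barrier is counted from the reactant at its lowest located minimum, unless something else is named. The calculation gives a 30.1 kcal/mol barrier at ωB97M-V/def2-TZVP//B3LYP-D3(BJ)/def2-SVP in the gas phase, in electronic energy, above the reactant at its lowest located minimum. The blind forecast of 26.0 kcal/mol for the barrier in electronic energy above the reactant at its lowest located minimum at ωB97M-V/def2-TZVP//B3LYP-D3(BJ)/def2-SVP in the gas phase came out 4.1 kcal/mol too low.

What happens as the kind of energy changes? Zero-point energy brings a 28.6 kcal/mol barrier at ωB97M-V/def2-TZVP//B3LYP-D3(BJ)/def2-SVP in the gas phase, in electronic energy with zero-point energy, above the reactant at its lowest located minimum.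

The enthalpy of activation is the heat content of the transition state minus that of the reactant, with zero-point and thermal energy added to the electronic energy of each. This count yields a 28.1 kcal/mol barrier at ωB97M-V/def2-TZVP//B3LYP-D3(BJ)/def2-SVP in the gas phase, in enthalpy, above the reactant at its lowest located minimum.

The harmonic treatment brings a 30.5 kcal/mol barrier at ωB97M-V/def2-TZVP//B3LYP-D3(BJ)/def2-SVP in the gas phase, in free energy (harmonic, 1 atm), above the reactant at its lowest located minimum. Its counterpart at the other standard state is a 30.5 kcal/mol barrier at ωB97M-V/def2-TZVP//B3LYP-D3(BJ)/def2-SVP in the gas phase, in free energy (harmonic, 1 M), above the reactant at its lowest located minimum. Treating the low modes after Grimme yields a 29.7 kcal/mol barrier at ωB97M-V/def2-TZVP//B3LYP-D3(BJ)/def2-SVP in the gas phase, in free energy (low modes after Grimme, 1 atm), above the reactant at its lowest located minimum. The same treatment at the other standard state gives a 29.7 kcal/mol barrier at ωB97M-V/def2-TZVP//B3LYP-D3(BJ)/def2-SVP in the gas phase, in free energy (low modes after Grimme, 1 M), above the reactant at its lowest located minimum.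

Where does the count start? Each barrier so far stands on the reactant at its lowest located minimum. The path itself starts from the minimum at its reactant end, and from there the climb is a 30.1 kcal/mol barrier at ωB97M-V/def2-TZVP//B3LYP-D3(BJ)/def2-SVP in the gas phase, in electronic energy, above the minimum at the reactant end of the path.

Where does the step lead? The calculation finds a reaction energy of -12.1 kcal/mol at ωB97M-V/def2-TZVP//B3LYP-D3(BJ)/def2-SVP in the gas phase, in electronic energy, between the minima at the two ends of the path. Its companion figure is a reaction energy of -8.9 kcal/mol at B3LYP-D3(BJ)/def2-SVP in the gas phase, in electronic energy, between the minima at the two ends of the path. The step also has a reaction energy of -13.3 kcal/mol at ωB97M-V/def2-TZVP//B3LYP-D3(BJ)/def2-SVP in the gas phase, in electronic energy, between the reactant and the product, each at its lowest located minimum. The blind forecast of -16.0 kcal/mol for the reaction energy in electronic energy between the reactant and the product, each at its lowest located minimum at ωB97M-V/def2-TZVP//B3LYP-D3(BJ)/def2-SVP in the gas phase came out 2.7 kcal/mol too low.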